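`COC(OC)[C:5]1=[CH:8][C@H:7](C)[S:4](=O)(=O)[CH2:1]1>>COC(OC)[C:5](/[CH:8]=[CH:7]/C)=[CH2:1].O=[S:4]=O`

`CC(=O)OC[C:5]1=[CH:8][C@H:7](C)[S:4](=O)(=O)[CH2:1]1>>CC(=O)OC[C:5](/[CH:8]=[CH:7]/C)=[CH2:1].O=[S:4]=O`

The two reactions shown share their class: either one, taken from left to right as drawn, is a cheletropic loss of sulfur dioxide from a 3-sulfolene to a diene.

The dimethoxymethyl member carries a dimethoxymethyl group on C5 where the acetoxymethyl member carries an acetoxymethyl group, and this is the single change between the two structures. In the dimethoxymethyl group, the carbon bound to the ring bears two methoxy groups; in the acetoxymethyl group, a methylene bound to the ring bears the single-bonded oxygen of an acetate ester. Each left-hand side is one molecule, a five-membered ring that contains a sulfonyl group and one carbon-carbon double bond. Each right-hand side is two molecules, an open-chain diene and sulfur dioxide. In both members, two bonds break, C7-S4 and C1-S4, and S4 with its two oxygens makes up the sulfur dioxide. C5-C1 rises to a double bond, C7-C8 rises to a double bond, and C8-C5 drops to a single bond. On the left-hand side, the changed group stands on C5, a ring atom double-bonded to C8 and bonded to C1, two bonds from S4. On the right-hand side, it stands on C5 of the diene, which is double-bonded to C1 and single-bonded to C8. C5 is thus itself an atom whose bonds change.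

Either member's reaction energy is a difference between the separate, relaxed molecules of the two sides: right-hand side less left-hand side; what is compared throughout is the electronic reaction energy in the gas phase; lower means further towards the negative; at 1.0 kcal/mol or less apart, two reaction energies are too close to call; the structures of reactants and products were optimised once, at B3LYP-D3(BJ)/def2-SVP, and both levels use them. For the reaction energy at B3LYP-D3(BJ)/def2-SVP the calculation returns 11.6 kcal/mol for the dimethoxymethyl member and 8.8 kcal/mol for the acetoxymethyl member; the difference comes to 2.8 kcal/mol, and the lower value belongs to the acetoxymethyl member. The dimethoxymethyl member has a reaction energy of 14.9 kcal/mol at B3LYP-D3(BJ)/def2-TZVP, the acetoxymethyl member one of 13.1 kcal/mol: the acetoxymethyl member is lower in reaction energy by 1.8 kcal/mol. The acetoxymethyl member's reaction energy less the dimethoxymethyl member's equals the energy of an exchange on paper, in which the acetoxymethyl member's reaction runs forwards and the dimethoxymethyl member's backwards. Putting B3LYP-D3(BJ)/def2-TZVP in place of B3LYP-D3(BJ)/def2-SVP shifts the dimethoxymethyl member's reaction energy by +3.3 kcal/mol and the acetoxymethyl member's by +4.3 kcal/mol; that takes the difference from -2.8 kcal/mol to -1.8 kcal/mol: a change of 1.0 kcal/mol. The count for this class covers 438 pairs built from 294 reactions: the median sizes are 4.2 kcal/mol for the shift of a reaction energy and 0.6 kcal/mol for the change of a difference; in eight pairs out of ten the change stays at 1.3 kcal/mol or less; a lower member is named at B3LYP-D3(BJ)/def2-SVP in 330 pairs; at B3LYP-D3(BJ)/def2-TZVP that member stays lower in 299, gives way in none, and the call is too close in 31; this pair is one of the pairs counted for the class. Looking ahead to the next pair of this class, take the difference at B3LYP-D3(BJ)/def2-TZVP to be its value at B3LYP-D3(BJ)/def2-SVP: within 1.3 kcal/mol of that value eight times out of ten; of the 330 ranked pairs the ranking survives in 299; single reaction energies are shifted at least twice as much, 4.2 kcal/mol against 0.6 kcal/mol in the median; what is measured is the change of level, not the error of either level. Carried over unchanged, this pair's difference would be off by 1.0 kcal/mol, within the 1.3 kcal/mol allowed; and the acetoxymethyl member keeps the lower reaction energy from B3LYP-D3(BJ)/def2-SVP to B3LYP-D3(BJ)/def2-TZVP.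

How often such an estimate holds was counted on some computed cases of the class; for further cases it may hold less often.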